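`C1C[N+:8]([O-:3])=[CH:2]C1.C/[CH:5]=[CH:4]/C=O>>C[C@@H:5]1[C@H:2]2CCC[N:8]2[O:3][C@H:4]1C=O`

`C1C[N+:8]([O-:3])=[CH:2]C1.C/[CH:5]=[CH:4]/[N+](=O)[O-]>>C[C@H:5]1[C@@H:2]2CCC[N:8]2[O:3][C@@H:4]1[N+](=O)[O-]`

Taken from left to right as drawn, each of the two reactions is a 1,3-dipolar cycloaddition of a nitrone to an alkene.

Both members have the same cyclic nitrone on the left-hand side: a five-membered ring in which N8 carries a positive formal charge, is double-bonded to C2 and bears O3 with a negative formal charge. Beside it stands an alkene with the double bond C5-C4 and a methyl group on C5. In the formyl member C4 bears a formyl group, and in the nitro member it bears a nitro group; this is the one group changed from one member to the other. The right-hand side of each reaction is a single fused bicyclic molecule. Two bonds form, C2-C5 and O3-C4, and they close a new five-membered ring of C2, C5, C4, O3 and N8, which shares the C2-N8 bond with the ring of the nitrone. C2-N8 drops to a single bond, and C5-C4 drops to a single bond. The formal charges on N8 and O3 are gone. On the left-hand side the changed group sits on C4, an atom of the double bond. On the right-hand side it sits on the same atom, a ring carbon now bonded to O3, so the group stands directly on an atom whose bonds change.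

At neither level is a structure relaxed again: reactants and products stand as optimised at B3LYP-D3(BJ)/def2-SVP; two reaction energies within 1.0 kcal/mol of each other are too close to call; otherwise the more negative one is named as the lower; for both members the reaction energy is taken between the separate, relaxed molecules of the two sides, right-hand side less left-hand side; gas phase and electronic energy are common to the four reaction energies.

At M06-2X/def2-TZVP the reaction energy of the formyl member is -26.2 kcal/mol and that of the nitro member -32.6 kcal/mol: the nitro member is lower in reaction energy by 6.4 kcal/mol.

For the reaction energy at ωB97M-V/def2-TZVP the calculation returns -28.3 kcal/mol for the formyl member and -34.7 kcal/mol for the nitro member; the difference comes to 6.4 kcal/mol, and the lower value belongs to the nitro member.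

The nitro member's reaction energy less the formyl member's equals the energy of an exchange on paper, in which the nitro member's reaction runs forwards and the formyl member's backwards.

The formyl member's reaction energy shifts by -2.1 kcal/mol between M06-2X/def2-TZVP and ωB97M-V/def2-TZVP; the nitro member's shifts by -2.1 kcal/mol; the difference is -6.4 kcal/mol both times: unchanged to the tenth.

For 534 counted pairs from 643 reactions of the class, signs aside, the median is 1.7 kcal/mol for a reaction energy's shift and 0.3 kcal/mol for a difference's change, and 0.6 kcal/mol bounds the change in eight pairs out of ten; ranking is possible at M06-2X/def2-TZVP for 381 pairs: at ωB97M-V/def2-TZVP the ranking comes out the same in 357, opposite in none, too close to call in 24; this pair was itself counted for the class.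

On a further pair from this class, the difference at M06-2X/def2-TZVP is kept as the estimate at ωB97M-V/def2-TZVP, with 0.6 kcal/mol either way covering eight cases out of ten; in 357 of the 381 ranked pairs the lower member stays the same; for a single reaction energy the median shift is 1.7 kcal/mol: at least twice a difference's 0.3 kcal/mol; whether either level is right in itself, these counts do not say.

The rule holds exactly here: the difference is the same to the tenth at both settings; at M06-2X/def2-TZVP as at ωB97M-V/def2-TZVP, the lower reaction energy belongs to the nitro member.

How often such an estimate holds was counted on some computed cases of the class; for further cases it may hold less often.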